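The two reactions share one partner, `C[C:2](C#N)=[N+:5]=[N-:1]`, in which C2 carries a methyl group and a cyano group and is joined through N5 to the terminal nitrogen N1. The other partner is a terminal alkyne, `[CH:7]#[C:9]Cl` in the chloro member and `[CH:7]#[C:9]C#N` in the cyano member. The group that varies sits on C9, an atom that itself takes up a new bond, and it stands one atom away from C7, which bears only hydrogen. In each case C2-C9 forms and N1-C7 forms, and the product holds a ring of five atoms, as in `C[C:2](C#N)=[N+:5]=[N-:1].Cl[C:9]#[CH:7]>>C[C@:2]1(C#N)[N:5]=[N:1][CH:7]=[C:9]1Cl`.

From the structures alone, the forecaster reasoned that the filled frontier orbital of the diazo partner would interact mainly with the empty orbital of the alkyne. It reasoned that a cyano group conjugated with the triple bond should bring that empty orbital down strongly. Chlorine was thought to pull electrons only weakly through the single bond, and its lone pairs were expected to give part of that back. The forecaster expected the chloro alkyne to behave roughly like an alkyne with no activating group. The cyano member would then have the lower barrier, and the forecaster expected a wide gap between the two.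

For the energies, what follows is electronic energy at ωB97M-V/def2-TZVP on geometries from B3LYP-D3(BJ)/def2-SVP in the gas phase wherever nothing else is named, with each barrier counted from the separated molecules. On the order of the two members: the blind forecast that the cyano member would have the lower barrier holds: the barrier in electronic energy above the separated molecules at ωB97M-V/def2-TZVP//B3LYP-D3(BJ)/def2-SVP in the gas phase for the chloro member, 16.7 kcal/mol, is higher than that for the cyano member, 14.6 kcal/mol. As to the size of the separation, the blind forecast of 7.0 kcal/mol for the gap by which the cyano member would lie below the other, both barriers taken in electronic energy above the separated molecules at ωB97M-V/def2-TZVP//B3LYP-D3(BJ)/def2-SVP in the gas phase, came out 4.9 kcal/mol too large. From one member to the other, the barrier in electronic energy above the separated molecules at ωB97M-V/def2-TZVP//B3LYP-D3(BJ)/def2-SVP in the gas phase of the chloro member lies 2.1 kcal/mol above that of the cyano member.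

The transition states come next, and the reacting atoms form a ring of five atoms in each. In the calculation the transition state is early in both members. Throughout, by bond order is meant the Wiberg bond order in the IAO basis, by charge the IAO charge, at B3LYP-D3(BJ)/def2-SVP. The varied group stands on C9. The bond to ask about at once is C2-C9, along with the atoms of the diazo partner: the two members are about the same in the share of its change in bond order that C2-C9 has made, the charge on C2 and the charge on N1, all at the transition state. The other new bond ends on C7, the neighbour of the substituted carbon, and here the share of its change in bond order that N1-C7 has made at the transition state of the cyano member, 30%, is larger than that at the transition state of the chloro member, 24%. On the substituted carbon itself the optimised structures have a charge of -0.12 e on C9 at the transition state of the chloro member and a charge of -0.10 e on C9 at the transition state of the cyano member. At the unsubstituted end of the alkyne, the charge on C7 at the transition state of the chloro member, -0.24 e, is more negative than that at the transition state of the cyano member, -0.15 e. Where the step ends is a separate matter: the reaction energy in electronic energy between the separate, relaxed molecules of the two sides at ωB97M-V/def2-TZVP//B3LYP-D3(BJ)/def2-SVP in the gas phase for the cyano member, -50.8 kcal/mol, is higher than that for the chloro member, -56.3 kcal/mol. At the level of the geometries themselves, the barrier in electronic energy above the separated molecules at B3LYP-D3(BJ)/def2-SVP in the gas phase for the chloro member, 13.0 kcal/mol, is higher than that for the cyano member, 11.8 kcal/mol. Which charge on C7 goes with which barrier in this pair? In this pair the lower barrier in electronic energy above the separated molecules at ωB97M-V/def2-TZVP//B3LYP-D3(BJ)/def2-SVP in the gas phase goes with the less negative charge on C7 at the transition state.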